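In the step `COC(=O)[C:5]1=[CH:7][CH2:8]N(C(C)=O)[CH2:9]1>>COC(=O)[c:5]1[cH:7][cH:8]n(C(C)=O)[cH:9]1.[H][H]`, the ester group sits on C5, and C5 carries the ring's double bond to C7. The reactant ring has five members, four carbons and one nitrogen, and an acetyl group sits on that nitrogen. C8 and C9 are the two methylene carbons of the ring. Both are bonded to the nitrogen, so the acetyl-bearing atom stands next to each carbon that gives up a hydrogen. C8 is also joined to C7, and C9 to C5, the carbon with the ester group.

As drawn, from left to right, this step is a loss of dihydrogen from a five-membered ring (a 1,4-elimination across the ring).

Two bonds to hydrogen break, H8-C8 and C9-H9, and H8-H9 forms between the departing atoms. The drawn product also redistributes the ring bonds: C5-C9 rises to a double bond, C8-C7 rises to a double bond, and C7-C5 drops to a single bond. The ester and acetyl groups stay where they were.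

How high does the calculation place the saddle point of this change? And how far does that height depend on the level at which the energy is taken? The discussion here concerns one saddle point and its two minima, and it stays with them. For what comes, energies are given in electronic energy at ωB97M-V/def2-TZVP//B3LYP-D3(BJ)/def2-SVP in the gas phase, unless something else is named, and a barrier is counted from the reactant at its lowest located minimum.

On that convention, the step has a 60.0 kcal/mol barrier in electronic energy above the reactant at its lowest located minimum at ωB97M-V/def2-TZVP//B3LYP-D3(BJ)/def2-SVP in the gas phase.

That figure is one of several for the same structure. The barrier in electronic energy above the reactant at its lowest located minimum in the gas phase, always with the saddle point and the minima on both sides as optimised at B3LYP-D3(BJ)/def2-SVP, comes to 57.4 kcal/mol at B3LYP-D3(BJ)/def2-SVP, 58.2 kcal/mol at B3LYP-D3(BJ)/def2-TZVP, 62.6 kcal/mol at M06-2X/6-31G(d), 57.0 kcal/mol at PBE0-D3(BJ)/def2-TZVP and 60.0 kcal/mol at ωB97M-V/def2-TZVP.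

Each of these can also be set against the level that supplied the geometries. The first comparison changes the basis set alone. In electronic energy in the gas phase, the change from B3LYP-D3(BJ)/def2-SVP to B3LYP-D3(BJ)/def2-TZVP//B3LYP-D3(BJ)/def2-SVP moves the barrier, counted from the reactant at its lowest located minimum, by 0.8 kcal/mol, which counts as about the same. The second changes both functional and basis set. In electronic energy in the gas phase, the change from B3LYP-D3(BJ)/def2-SVP to PBE0-D3(BJ)/def2-TZVP//B3LYP-D3(BJ)/def2-SVP moves the barrier, counted from the reactant at its lowest located minimum, by 0.4 kcal/mol, which counts as about the same. The third also changes both. In electronic energy in the gas phase, the change from B3LYP-D3(BJ)/def2-SVP to M06-2X/6-31G(d)//B3LYP-D3(BJ)/def2-SVP raises the barrier, counted from the reactant at its lowest located minimum, by 5.2 kcal/mol.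

Where does the step lead, with dihydrogen and the new ring at the end of the path? The path closes with a reaction energy of 13.3 kcal/mol in electronic energy between the minima at the two ends of the path at B3LYP-D3(BJ)/def2-SVP in the gas phase. The step carries a reaction energy of 14.5 kcal/mol in electronic energy between the minima at the two ends of the path at ωB97M-V/def2-TZVP//B3LYP-D3(BJ)/def2-SVP in the gas phase.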